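Look at the drawings first. The methoxy member is `[CH:7]#[N+:3][O-:5].CO[C:9]1=[CH:6]CCCC1=O>>CO[C@:9]12C(=O)CCC[C@H:6]1[CH:7]=[N:3][O:5]2`, and the methyl member is `[CH:7]#[N+:3][O-:5].C[C:9]1=[CH:6]CCCC1=O>>C[C@@:9]12C(=O)CCC[C@@H:6]1[CH:7]=[N:3][O:5]2`. Both start from the same small partner, `[CH:7]#[N+:3][O-:5]`, in which C7 is the carbon end, bonded to N3, and O5 is the oxygen end. The other partner is a six-membered ring ketone with one double bond in the ring, between C6 and C9. C9 stands next to the ketone carbon and carries the one group that varies: methoxy in `CO[C:9]1=[CH:6]CCCC1=O` and methyl in `C[C:9]1=[CH:6]CCCC1=O`. C6, at the other end of the double bond, carries a hydrogen. The varied group therefore sits directly on an atom that takes up a new bond. The new bonds are C7-C6 and O5-C9, while C6-C9 drops to a single bond and C7-N3 drops from a triple to a double bond. The reacting atoms form a ring of five atoms. The products are `CO[C@@]12ON=C[C@@H]1CCCC2=O` and `C[C@]12ON=C[C@H]1CCCC2=O`.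

The forecaster reasoned that the methoxy oxygen would pass electron density through the double bond into the ketone (a mistake, since with both groups on C9 the oxygen donates to C6 and not to the ketone), and that this would steady the starting alkene. C9 should turn tetrahedral on the way to the transition state, and that supposed delocalization would be lost and would add to the barrier. The forecaster thought the methyl group offered no such conjugation and no such penalty. It also expected some repulsion between the lone pairs of the methoxy oxygen and the incoming O5. The forecaster concluded that the methyl member would have the lower barrier, and it guessed a figure for the gap.

What follows is electronic energy at ωB97M-V/def2-TZVP on geometries from B3LYP-D3(BJ)/def2-SVP in the gas phase wherever nothing else is named, with each barrier counted from the separated molecules. The blind forecast that the methyl member would have the lower barrier does not hold: the barrier in electronic energy above the separated molecules at ωB97M-V/def2-TZVP//B3LYP-D3(BJ)/def2-SVP in the gas phase for the methyl member, 14.4 kcal/mol, is higher than that for the methoxy member, 12.2 kcal/mol. On the size of the gap, the blind forecast of 1.5 kcal/mol for the gap by which the methyl member would lie below the other, both barriers taken in electronic energy above the separated molecules at ωB97M-V/def2-TZVP//B3LYP-D3(BJ)/def2-SVP in the gas phase, came out 3.7 kcal/mol too large. In the calculation, the barrier in electronic energy above the separated molecules at ωB97M-V/def2-TZVP//B3LYP-D3(BJ)/def2-SVP in the gas phase of the methoxy member lies 2.2 kcal/mol below that of the methyl member.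

Now the transition states of both members, one bond at a time. By bond order is meant the Wiberg bond order in the IAO basis, at B3LYP-D3(BJ)/def2-SVP. The varied group stands on C9. The bond to ask about next is O5-C9. In the optimised structures, O5-C9 at the transition state of the methoxy member, 2.66 Å, is longer than that bond at the transition state of the methyl member, 2.50 Å. At the other new bond, C7-C6 at the transition state of the methoxy member, 2.20 Å, is longer than that bond at the transition state of the methyl member, 2.14 Å. Within each member, the two new bonds can be set against each other: at the transition state of the methoxy member, O5-C9 is less advanced than C7-C6, and at the transition state of the methyl member, O5-C9 is less advanced than C7-C6. How far have the two bonds come? The mean share of their change in bond order that the two forming bonds have made at the transition state of the methoxy member, 20%, is smaller than that at the transition state of the methyl member, 26%. How evenly do they change? The synchronicity at the transition state of the methoxy member, 0.55, is smaller than that at the transition state of the methyl member, 0.69. The transition state is early in both members.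

Where does the step end? The reaction energy in electronic energy between the separate, relaxed molecules of the two sides at ωB97M-V/def2-TZVP//B3LYP-D3(BJ)/def2-SVP in the gas phase for the methoxy member, -49.2 kcal/mol, is lower than that for the methyl member, -44.6 kcal/mol. The geometry method gives barriers of its own, and the barrier in electronic energy above the separated molecules at B3LYP-D3(BJ)/def2-SVP in the gas phase for the methoxy member, 5.3 kcal/mol, is lower than that for the methyl member, 9.1 kcal/mol.

Does the O5-C9 distance at the transition state go along with the barrier in this pair?

In this pair the lower barrier in electronic energy above the separated molecules at ωB97M-V/def2-TZVP//B3LYP-D3(BJ)/def2-SVP in the gas phase goes with the longer O5-C9 distance at the transition state.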